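`[CH2:1]=[CH2:7].O=[CH2:5]`

Let us draw the ring in which the bonds change: C1, C7, C5 and H5, four atoms, and nothing outside them gains or loses a bond. Written out for the hydrogen member it is `[CH2:1]=[CH2:7].O=[CH2:5]>>O=[CH:5][CH2:7][CH3:1]`. The alkene `[CH2:1]=[CH2:7]` brings C1 and C7; the carbonyl partner `[CH2:5]=O` brings C5 and the hydrogen H5 that C5 carries. Between the reactant picture and the product picture, C7-C5 forms, C1-H5 forms, C5-H5 breaks, and C7-C1 drops to a single bond. What we get is `CCC=O`, one molecule.

Now we make the one change. On C5, where the hydrogen member has a spectator hydrogen, we put a hydroxyamino group, and the carbonyl partner becomes `O=CNO`, the product `CCC(=O)NO`. The alkene is untouched. The new group sits directly on an atom of the ring, the one carbon that both gains a σ bond and gives one up.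

That leaves us with questions for the board. How high is the barrier in each member? How far have the bonds at C5 changed at each saddle point? And where does each step come out in energy?

We need a convention for the energies: barriers are counted from the separate reactants, each as the data set optimised it on its own; unless something else is named they are given in electronic energy, in the gas phase, at B3LYP-D3/TZVP. The energies are the RGD1 data set's own, at B3LYP-D3/TZVP; the set assigned each saddle point to its reaction with a trained classifier and reports no path followed from any of them at a DFT level; bond orders and charges are ours, at B3LYP-D3(BJ)/def2-SVP on the data set's geometries.

With that in hand we turn to the barriers, and the calculation finds that from the hydrogen member to the hydroxyamino member the barrier in electronic energy at B3LYP-D3/TZVP in the gas phase (above the separate reactants, each as the data set optimised it on its own) goes up by 23.4 kcal/mol, from 47.0 kcal/mol to 70.4 kcal/mol.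

Next we look at the two saddle points, and we fix our terms: by bond order is meant the Wiberg bond order in the IAO basis, at B3LYP-D3(BJ)/def2-SVP on the data set's geometries. The group stands on C5. We ask about C7-C5 and C5-H5, the two changing bonds at that atom. For one member, C7-C5 is further along than C5-H5 at the transition state of the hydrogen member; for the other, at the transition state of the hydroxyamino member, C7-C5 is further along than C5-H5.

Then the bond at the other corner, C1-H5, set against the new carbon-carbon bond. Here C7-C5 is further along than C1-H5 at the transition state of the hydrogen member, and at the transition state of the hydroxyamino member, C1-H5 is less advanced than C7-C5.

Where does each saddle point stand between its two sides? On that, the transition state is central in both members.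

Laying the two geometries and the bond orders side by side, we read that the two members are about the same in the C1-H5 distance, the C7-C5 distance, the C5-H5 distance, the share of its change in bond order that C1-H5 has made, the share of its change in bond order that C7-C5 has made and the share of its change in bond order that C5-H5 has made, all at the transition state.

What remains is the energy of the product side. The computed structures yield a reaction energy of -33.0 kcal/mol in electronic energy at B3LYP-D3/TZVP in the gas phase (between the molecules of the two sides, each as the data set optimised it on its own) for the hydrogen member. Beside it we write a reaction energy of -30.7 kcal/mol in electronic energy at B3LYP-D3/TZVP in the gas phase (between the molecules of the two sides, each as the data set optimised it on its own) for the hydroxyamino member. Setting the two against each other, the reaction energy in electronic energy at B3LYP-D3/TZVP in the gas phase (between the molecules of the two sides, each as the data set optimised it on its own) for the hydrogen member, -33.0 kcal/mol, is lower than that for the hydroxyamino member, -30.7 kcal/mol.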